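A: Every bond stays in place on both sides of this step, and the quinoline with its ethyl, hydroxyl and trifluoromethyl groups keeps its links, as does the oxazole ring. `[C:6]([NH:8][c:4]1[n:7]cco1)(=[O:3])[c:5]1c(c2c(n[c:2]1CC)c(C(F)(F)F)ccc2)O`

B: The moving part is C6-N8, which joins the carbonyl carbon C6, attached to C5 of the quinoline, to N8, which carries H8 and the oxazole carbon C4.

A: What happens here is a rotation around the bond from carbon to nitrogen of an N-aryl amide.

B: Where do the numbers come from?

A: Structures and energies were computed with the neural network potential OrbMol v2.

B: A forecast came first. The forecaster had the structures, the kind of step and a remark on the starting form, and no number. It read the start as the unusual cis form of the secondary amide, with H8 syn to O3 and the oxazole pressed against the ring edge, between the hydroxyl and the ethyl-bearing C2. It judged the end clearly lower, reasoning that the hydroxyl could donate a strong hydrogen bond to O3 while the amide stayed nearly coplanar with the ring and only H8 faced the ethyl side. It traced the barrier to breaking the donation of the N8 lone pair into C6, a link already weakened by the electron-poor oxazole competing for that pair. It weighed the hydrogen bond, which polarised the carbonyl and pushed the other way, against the strained start, which shortened the climb. At the saddle it pictured N8 pyramidalising and the axis stretching as the donation was lost.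

A: What did the calculation give for the climb?

B: Barriers count from the starting form, in gas-phase electronic energy, where nothing else is named.

A: The computation yields a barrier of 15.5 kcal/mol in electronic energy.

B: The barrier is that of a single starting conformer.

A: The guess for the barrier in electronic energy, 13.0 kcal/mol, turned out 2.5 kcal/mol too low. The same climb carries a barrier of 15.7 kcal/mol in free energy (298 K, one atmosphere, low modes treated after Grimme).

B: OrbMol v2 imitates ωB97M-V/def2-TZVPD.

A: Where does the end lie against the start?

B: The end lies 1.2 kcal/mol above the start in electronic energy. In free energy at 298 K, end minus start is 0.8 kcal/mol. The end form faces a barrier of 14.3 kcal/mol in electronic energy for the way back.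

A: The guess of -5.0 kcal/mol for end minus start in electronic energy proved 6.2 kcal/mol too low.

B: What happens around the amide?

A: The side of O3 is held by H8 at the outset and by C4 at the finish. At the outset the torsion O3-C6-N8-H8 is about 10°, at the top 56°, at the finish about 180°. The torsion O3-C6-N8-C4 reads -72° at the top, against about 180° at the outset and about -5° at the finish. At the top both groups on N8 lean toward O3, one on each face of the carbonyl plane.

B: And the axis?

A: C6-N8 is 1.38 Å at the outset, 1.45 Å at the top and 1.38 Å at the finish. For the axis at the saddle point the guess was 1.43 Å, 0.02 Å too short. The angle sum at N8 reads about 340° at the top, against 359° at the outset and 360° at the finish.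

B: Does anything else move?

A: The group joined through C5-C6 turns as well. The departure from flat about C5-C6 runs from about 60° through about 30° at the top to about 55°. The computed end form is thus more twisted about this bond than the nearly coplanar one the forecaster pictured. A turn about N8-C4 comes with the motion. The tilt about N8-C4, counted from flat, goes from about 25° at the outset to about 20° at the top and to about 0° at the finish.

B: Which path was left aside?

A: Just one of the two paths over the top was calculated.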